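What stands on each side of the step `N#CC[C:8]1=[CH:1][CH2:5][O:6][C:4](=O)[CH2:7]1>>N#CC[C:8]([CH:1]=[CH2:5])=[CH2:7].O=[C:4]=[O:6]`, and which bonds differ between the two sides?

As drawn, from left to right, this step is a retro-hetero-Diels-Alder loss of carbon dioxide from a 3,6-dihydro-2-pyranone to a diene.

On the left, C8 carries a cyanomethyl group, a methylene carbon bearing the cyano group, and C7 next to it is a ring methylene carbon. C4 is the carbonyl carbon of the ester group, and its ring oxygen O6 stands on a second methylene carbon, C5. The one reactant, `N#CC[C:8]1=[CH:1][CH2:5][O:6][C:4](=O)[CH2:7]1`, is a six-membered ring ester with one carbon-carbon double bond in the ring, C8-C1. The right side holds two molecules. The first, `[CH2:5]=[CH:1][C:8](=[CH2:7])CC#N`, is an open-chain diene with the cyanomethyl group on its inner carbon C8. The second, `O=[C:4]=[O:6]`, is carbon dioxide, built from C4, O6 and the carbonyl oxygen of the ester group. Two bonds break: C7-C4, between the carbonyl carbon and one methylene carbon, and C5-O6, between the ring oxygen and the other. No pair of atoms apart in the reactant is joined in the products; what is new lies between atoms already bonded. C7-C8 rises to a double bond, with C7 as one methylene end of the diene. C1-C5 rises to a double bond, with C5 as the other methylene end. C8-C1 drops to a single bond, the link between those two double bonds. O6-C4 rises to a double bond, the second of the two that C4 has to oxygen in carbon dioxide.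

A reaction energy here is the product side's energy less the reactant side's, taken between the separate, relaxed molecules of the two sides; throughout this class one molecule becomes two; the level is B3LYP-D3(BJ)/def2-SVP in the gas phase, for geometries and harmonic frequencies too; free energies are for ideal gases at 298.15 K, each species at 1 atm. The correction of this step is -13.3 kcal/mol: its reaction energy is 2.0 kcal/mol in electronic energy and -11.3 kcal/mol in free energy. By itself the entropy term is -10.9 kcal/mol: each of the two products has translation and rotation of its own, where the one reactant had a single share; the rest of the correction, -2.4 kcal/mol, is zero-point energy and thermal enthalpy. Over all 8,144 computed steps in which one molecule becomes two, whatever their class, none larger than 24 non-hydrogen atoms, -15.1 kcal/mol is the median correction, and from -17.1 kcal/mol to -13.3 kcal/mol lie four in five; where no class is known, take 15.1 kcal/mol off the electronic reaction energy and keep a margin of 2.0 kcal/mol. That margin comes from the steps counted, most of which lose a small molecule, and does not hold for every class: many steps that split a molecule take off about 18 kcal/mol. -14.5 kcal/mol is the median correction of 492 counted steps of this one class; four in five of them lie from -15.2 kcal/mol to -13.7 kcal/mol; this step lies over that range. On a further step of the class the estimate of the reaction energy in free energy is its electronic reaction energy less 14.5 kcal/mol, give or take 0.8 kcal/mol, as far as that range reaches from the median; it is the correction's spread that the margin measures: how accurate the reaction energy is at this level is another matter. This step by the coarser rule: -13.1 kcal/mol, against -11.3 kcal/mol from the calculation, a gap of 1.8 kcal/mol, inside that rule's margin of 2.0 kcal/mol. The class's rule, worked likewise: 2.0 kcal/mol less 14.5 kcal/mol gives -12.5 kcal/mol, 1.2 kcal/mol from the computed -11.3 kcal/mol, outside the class's margin of 0.8 kcal/mol; the nearer estimate is the class's.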